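`[H]/N=C(/C)[CH-:7]/[NH+:5]=[N:4]/[H].[CH4:1]`

Five atoms make up the ring in which everything happens here: C7, N5 and N4 from the chain molecule, C1 and H1 from methane. The chain partner is `[H]/N=C(/C)[CH-:7]/[NH+:5]=[N:4]/[H]`. As drawn, C7 carries a formal negative charge, its neighbour N5 a formal positive one, and N5 is double-bonded to the terminal N4. An imine carbon with a methyl group hangs on C7 and takes no part in the ring. The other partner is `[CH4:1]`, plain methane.

The product is `[H]/N=C(/C)[CH2:7][NH:5][NH:4][CH3:1]`. Reading from one drawing to the other, methane is split across the two ends of the three-atom unit. C1-H1 breaks. C7-H1 forms, which turns C7 into a methylene carbon. C1-N4 forms, which puts the methyl group on the terminal nitrogen. In the drawing N5-N4 drops to a single bond, and both formal charges are gone.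

That leaves the questions a chemist wants answered. How high is the barrier for pulling apart a bond of methane in this way? Where on the path does the transition state lie? Does the hydrogen reach C7 while the methyl carbon is still away from N4, or do the two new bonds keep pace? And is there any stop on the way?

Two conventions come in here. For the energies, energies are given in electronic energy at B3LYP-D3(BJ)/def2-SVP in the gas phase, unless something else is named, and a barrier is counted from the complex of the two partners. For the bonds, bond orders are Wiberg bond orders in the IAO basis.

Now the walk from the reactant end. The thing to look at is H1, sitting between its old carbon and its new one, and the gap between C1 and N4. In the calculation, 26% into the stretch of the path in which the bonds change, the electronic energy at B3LYP-D3(BJ)/def2-SVP in the gas phase stands at 44.3 kcal/mol above the complex of the two partners; C7-H1 is 1.57 Å long (bond order 0.23), C1-N4 is 2.31 Å long (0.19), C1-H1 is 1.24 Å long (0.73).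

Next comes the top of the path. As to its place, the transition state comes at 37% of the stretch of the path in which the bonds change, and judged by how far the bond changes have come, the transition state is central. The computed profile has a barrier of 54.4 kcal/mol in electronic energy above the complex of the two partners at B3LYP-D3(BJ)/def2-SVP in the gas phase. A single-point energy on the same geometry gives a barrier of 56.1 kcal/mol in electronic energy above the complex of the two partners at ωB97M-V/def2-TZVP//B3LYP-D3(BJ)/def2-SVP in the gas phase.

Which of the two new bonds has come further at that point? The bond orders say that at the transition state, C7-H1 is further along than C1-N4. The midpoints of the three bonds can be set side by side: C1-H1 is half changed at 33% of the stretch of the path in which the bonds change, C7-H1 is half changed at 34% of that stretch, and C1-N4 is half changed at 40% of that stretch. On the matter of a stop along the way, the path runs in one stage.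

Past the top, the atoms to watch are the same three pairs. There is H1 with its two carbon neighbours, and there is the distance from the methyl carbon to N4. On the product side, 51% into the stretch of the path in which the bonds change, the electronic energy at B3LYP-D3(BJ)/def2-SVP in the gas phase stands at 49.1 kcal/mol above the complex of the two partners; C7-H1 is 1.14 Å long (bond order 0.79), C1-N4 is 2.21 Å long (0.67), C1-H1 is 1.81 Å long (0.13).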